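`CC(C)(C)OC(=O)[C:7]([CH2:1][O:6][CH:3]=[CH2:2])=[CH2:4]`

C7 bears the tert-butyl ester group and stands between two methylene carbons: C1, which carries O6, and C4, which is doubly bonded to C7. O6 also carries the vinyl group made of C3 and C2, and C2 is a methylene end. The step as drawn is `CC(C)(C)OC(=O)[C:7]([CH2:1][O:6][CH:3]=[CH2:2])=[CH2:4]>>CC(C)(C)OC(=O)[C:7](=[CH2:1])[CH2:4][CH2:2][CH:3]=[O:6]`. The new bond C2-C4 forms and O6-C1 breaks; C3-O6 and C1-C7 each rise to a double bond, while C2-C3 and C7-C4 each drop to a single bond. As drawn, from left to right, this step is a Claisen-type [3,3]-sigmatropic rearrangement of an allyl vinyl or allyl aryl ether, sulfide or amine.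

From the structures one would expect partial allylic character spread over C4, C7 and C1 at the transition state. The forecaster reasoned that the electron-withdrawing ester on C7 could accept some of that density. That should lower the barrier slightly against the unsubstituted parent ether. The ester should stay conjugated with a carbon-carbon double bond on both sides, and it should have only a mild effect on the reaction energy. The forecaster reasoned that a carbon-oxygen single bond and a carbon-carbon double bond would be traded for a carbon-oxygen double bond and a carbon-carbon single bond. The strong carbonyl should make the step clearly exothermic.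

For the figures that come next, unless the sentence names something else, read every energy as electronic energy at ωB97M-V/def2-TZVP on geometries from B3LYP-D3(BJ)/def2-SVP in the gas phase and every barrier as measured from the reactant at its lowest located minimum. The calculation arrives at a 29.6 kcal/mol barrier at ωB97M-V/def2-TZVP//B3LYP-D3(BJ)/def2-SVP in the gas phase, in electronic energy, above the reactant at its lowest located minimum. The blind forecast of 28.0 kcal/mol for the barrier in electronic energy above the reactant at its lowest located minimum at ωB97M-V/def2-TZVP//B3LYP-D3(BJ)/def2-SVP in the gas phase turned out 1.6 kcal/mol too low, which counts as a hit. At the transition state the reacting atoms form a ring of six atoms, chair in shape.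

Zero-point energy is the vibrational energy that a molecule keeps even in its lowest vibrational state. With that term in place, the same saddle point stands at a 28.5 kcal/mol barrier at ωB97M-V/def2-TZVP//B3LYP-D3(BJ)/def2-SVP in the gas phase, in electronic energy with zero-point energy, above the reactant at its lowest located minimum. Enthalpy comes next, with a 28.0 kcal/mol barrier at ωB97M-V/def2-TZVP//B3LYP-D3(BJ)/def2-SVP in the gas phase, in enthalpy, above the reactant at its lowest located minimum. Free energy enters with a 29.5 kcal/mol barrier at ωB97M-V/def2-TZVP//B3LYP-D3(BJ)/def2-SVP in the gas phase, in free energy (harmonic, 1 atm), above the reactant at its lowest located minimum. The other standard state gives a 29.5 kcal/mol barrier at ωB97M-V/def2-TZVP//B3LYP-D3(BJ)/def2-SVP in the gas phase, in free energy (harmonic, 1 M), above the reactant at its lowest located minimum. The low modes bring a 29.2 kcal/mol barrier at ωB97M-V/def2-TZVP//B3LYP-D3(BJ)/def2-SVP in the gas phase, in free energy (low modes after Grimme, 1 atm), above the reactant at its lowest located minimum. Both changes at once give a 29.2 kcal/mol barrier at ωB97M-V/def2-TZVP//B3LYP-D3(BJ)/def2-SVP in the gas phase, in free energy (low modes after Grimme, 1 M), above the reactant at its lowest located minimum.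

The choice of method is the next question. With the saddle point and the minima on both sides kept as optimised at B3LYP-D3(BJ)/def2-SVP, the barrier in electronic energy above the reactant at its lowest located minimum in the gas phase comes to 26.0 kcal/mol at B3LYP-D3(BJ)/def2-SVP, 24.9 kcal/mol at B3LYP-D3(BJ)/def2-TZVP, 29.5 kcal/mol at M06-2X/6-31G(d), 30.7 kcal/mol at M06-2X/def2-TZVP and 29.6 kcal/mol at ωB97M-V/def2-TZVP. Measured against the geometry's own level, from B3LYP-D3(BJ)/def2-SVP to B3LYP-D3(BJ)/def2-TZVP//B3LYP-D3(BJ)/def2-SVP the barrier, counted from the reactant at its lowest located minimum, falls by 1.1 kcal/mol; both barriers are in electronic energy in the gas phase. In the same comparison, from B3LYP-D3(BJ)/def2-SVP to M06-2X/6-31G(d)//B3LYP-D3(BJ)/def2-SVP the barrier, counted from the reactant at its lowest located minimum, rises by 3.5 kcal/mol; both barriers are in electronic energy in the gas phase. Likewise, from B3LYP-D3(BJ)/def2-SVP to M06-2X/def2-TZVP//B3LYP-D3(BJ)/def2-SVP the barrier, counted from the reactant at its lowest located minimum, rises by 4.7 kcal/mol; both barriers are in electronic energy in the gas phase.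

A solvent continuum enters last: at B3LYP-D3(BJ)/def2-SVP, in electronic energy, a conductor-like polarizable continuum model of acetonitrile in place of the gas phase lowers the barrier, counted from the reactant at its lowest located minimum, by 1.6 kcal/mol, and at B3LYP-D3(BJ)/def2-SVP, in electronic energy, the SMD (solvation model based on density) continuum model of acetonitrile in place of the gas phase lowers the barrier, counted from the reactant at its lowest located minimum, by 1.7 kcal/mol. The second solvent gives a further pair: at B3LYP-D3(BJ)/def2-SVP, in electronic energy, a conductor-like polarizable continuum model of toluene in place of the gas phase moves the barrier, counted from the reactant at its lowest located minimum, by 0.8 kcal/mol: the two values count as about the same, and at B3LYP-D3(BJ)/def2-SVP, in electronic energy, the SMD (solvation model based on density) continuum model of toluene in place of the gas phase lowers the barrier, counted from the reactant at its lowest located minimum, by 1.1 kcal/mol.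

The path ends at the aldehyde `C=C(CCC=O)C(=O)OC(C)(C)C`. The calculation has a reaction energy of -19.1 kcal/mol at ωB97M-V/def2-TZVP//B3LYP-D3(BJ)/def2-SVP in the gas phase, in electronic energy, between the minima at the two ends of the path. The geometry's own level has a reaction energy of -19.0 kcal/mol at B3LYP-D3(BJ)/def2-SVP in the gas phase, in electronic energy, between the minima at the two ends of the path. Beside these stands a reaction energy of -18.1 kcal/mol at ωB97M-V/def2-TZVP//B3LYP-D3(BJ)/def2-SVP in the gas phase, in electronic energy, between the reactant and the product, each at its lowest located minimum. The blind forecast of -19.0 kcal/mol for the reaction energy in electronic energy between the reactant and the product, each at its lowest located minimum at ωB97M-V/def2-TZVP//B3LYP-D3(BJ)/def2-SVP in the gas phase turned out 0.9 kcal/mol too low, which counts as a hit.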